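`CC(C)[C@@:3]1(C(F)(F)F)[CH2:7][C:4](=O)[O:5]1`

Two single bonds of one ring, C7-C3 and O5-C4, have to be broken in `CC(C)[C@@:3]1(C(F)(F)F)[CH2:7][C:4](=O)[O:5]1>>CC(C)[C:3](C(F)(F)F)=[O:5].O=[C:4]=[CH2:7]`, and no bond between new partners has to be made.

As drawn, from left to right, this step is a [2+2] cycloreversion of a beta-lactone to a ketene and a carbonyl compound.

The reactant `CC(C)[C@@:3]1(C(F)(F)F)[CH2:7][C:4](=O)[O:5]1` is a single molecule built on a four-membered ring, which runs from C3 to C7, on to C4, on to O5 and back to C3. C3 carries four different groups: the ring oxygen O5, the ring methylene C7, an isopropyl group and a trifluoromethyl group, and the drawing fixes its configuration. C7 bears two hydrogens and stands between C3 and C4. C4 is the carbonyl carbon of the ring: it carries an oxygen outside the ring by a double bond, and with that oxygen and O5 it makes up the ester group of the lactone. O5 has two neighbours, C3 and C4.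

All four bonds of the ring change in this step. C7-C3 and O5-C4 share no atom, and each breaks. C7-C4 and C3-O5, the remaining pair, also share no atom, and each rises to a double bond.

Two separate molecules stand on the right, and neither has a ring. In the ketone `CC(C)[C:3](=[O:5])C(F)(F)F`, C3 has three neighbours, namely O5, the isopropyl group and the trifluoromethyl group, and it is a stereocentre no longer. In ketene, `[CH2:7]=[C:4]=O`, C4 bears two double bonds, one to C7 and one to the oxygen that stood outside the ring, and C7 is a methylene end with its two hydrogens.

Both barriers count from the reactant at its lowest located minimum, at B3LYP-D3(BJ)/def2-SVP, with geometries and harmonic frequencies of that level, as an ideal gas at 298.15 K and 1 atm; in this class one molecule passes through the saddle point. A Gibbs free energy of activation adds to the electronic barrier the changes in zero-point energy, thermal enthalpy and, times minus the temperature, entropy. This reaction's barrier: 55.0 kcal/mol in electronic energy, 51.3 kcal/mol in free energy; the correction is -3.7 kcal/mol. The entropy term alone comes to -0.9 kcal/mol: a single molecule keeps its translation and nearly all its rotation on the way to the saddle point. In the 166 reactions counted for this class the median correction is -3.4 kcal/mol, four in five from -4.2 kcal/mol to -2.7 kcal/mol; here it lies inside that range. For a further reaction of the class: its electronic barrier less 3.4 kcal/mol, margin 0.8 kcal/mol: enough in at least four of five counted reactions. Here: 55.0 kcal/mol less 3.4 kcal/mol leaves 51.6 kcal/mol, against 51.3 kcal/mol computed: 0.3 kcal/mol apart, inside the margin.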